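Before any number is quoted, what do the drawn structures say? In `[CH:8]#[N+:4][CH2-:7]` the carbon C8 carries one hydrogen and is triply bonded to the positively charged N4, and on the other side of N4 sits the methylene carbon C7 with the formal negative charge. In `CN(C)/[CH:3]=[CH:6]/C#N` the double bond C6-C3 has a dimethylamino group on C3 and a cyano group on C6, on opposite sides of the double bond. The product `CN(C)[C@H:3]1[CH2:7][N:4]=[CH:8][C@@H:6]1C#N` is a five-membered ring. To reach it, C8-C6 forms and C7-C3 forms, C8-N4 drops to a double bond, and C6-C3 drops to a single bond. The amino-bearing carbon is thus joined to the methylene end, the cyano-bearing carbon to C8.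

How high is the saddle point of this step? That question has no meaning until a convention is fixed. For what comes next, the level is ωB97M-V/def2-TZVP//B3LYP-D3(BJ)/def2-SVP in the gas phase and the energies are given in electronic energy, unless something else is named; a barrier is counted from the separated molecules. On these terms the calculation finds a 12.1 kcal/mol barrier in electronic energy above the separated molecules at ωB97M-V/def2-TZVP//B3LYP-D3(BJ)/def2-SVP in the gas phase.

From where else can the count start? The two molecules meet on their way to the saddle point. With the other starting point, the same saddle point stands as an 18.8 kcal/mol barrier in electronic energy above the complex of the two partners at ωB97M-V/def2-TZVP//B3LYP-D3(BJ)/def2-SVP in the gas phase.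

How far apart do the two zeros lie at the level that supplied the geometries? In that description, counted from the complex of the two partners the barrier in electronic energy at B3LYP-D3(BJ)/def2-SVP in the gas phase is 7.8 kcal/mol higher than counted from the separated molecules. One caution: in a basis of this size each partner borrows the other's basis functions once the two are close, which lowers the complex and the transition state by a few kcal/mol against the separated molecules (basis-set superposition).

What does the choice of level do to the number, when every geometry is left untouched? Side by side, with the saddle point and the minima on both sides kept as optimised at B3LYP-D3(BJ)/def2-SVP, the barrier in electronic energy above the separated molecules in the gas phase comes to 9.9 kcal/mol at B3LYP-D3(BJ)/def2-SVP, 7.6 kcal/mol at B3LYP-D3(BJ)/6-31G(d), 12.3 kcal/mol at M06-2X/def2-TZVP, 13.6 kcal/mol at ωB97X-D/def2-TZVP and 12.1 kcal/mol at ωB97M-V/def2-TZVP. Each of these can also be stated as a shift against the geometry's own level. With the other double-zeta basis, going from B3LYP-D3(BJ)/def2-SVP to B3LYP-D3(BJ)/6-31G(d)//B3LYP-D3(BJ)/def2-SVP, in electronic energy in the gas phase, lowers the barrier, counted from the separated molecules, by 2.3 kcal/mol. For the next functional, going from B3LYP-D3(BJ)/def2-SVP to M06-2X/def2-TZVP//B3LYP-D3(BJ)/def2-SVP, in electronic energy in the gas phase, raises the barrier, counted from the separated molecules, by 2.4 kcal/mol. And for the range-separated one, going from B3LYP-D3(BJ)/def2-SVP to ωB97X-D/def2-TZVP//B3LYP-D3(BJ)/def2-SVP, in electronic energy in the gas phase, raises the barrier, counted from the separated molecules, by 3.7 kcal/mol.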